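Both members run the same step, written for the hydrogen member as `[H]/[N:6]=[CH:2]\C.C[C:9](=[CH2:8])[CH3:5]>>C[C:9]([CH2:8][CH:2](C)[NH2:6])=[CH2:5]` and for the hydroxy member as `[H]/[N:6]=[CH:2]\C.C[C:9](=[CH:8]O)[CH3:5]>>C[C:9]([CH:8](O)[CH:2](C)[NH2:6])=[CH2:5]`. The imine `[H]/[N:6]=[CH:2]\C` is common to both. Its carbon C2 bears a methyl group and its nitrogen N6 bears a hydrogen atom. The alkene partner is `[CH2:8]=[C:9](C)[CH3:5]` in one case and `C[C:9]([CH3:5])=[CH:8]O` in the other. The one change sits on C8, the alkene carbon that takes the new bond to C2: a hydrogen atom there is replaced by a hydroxy group. C9, next to C8, bears two methyl groups, and one of them, C5, gives up H5. As drawn, C2-C8 forms, N6-H5 forms and C5-H5 breaks, and the reacting atoms make a ring of six atoms at the transition state.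

The forecaster reasoned that the alkene partner hands electron density to the imine in such a step. It thought that the oxygen lone pair would enrich the alkene and would steady positive character developing on C8, but it mistook the site, since donation through C8 would leave that character on C9. The forecaster pictured a weak contact between the hydroxy hydrogen and N6 that should help as well. Against this it reasoned that a substituted C8 would be more encumbered, and that the enol would be a more settled reactant. On balance the forecaster expected the hydroxy member to have the lower barrier, by a moderate margin.

For all energies that follow, the level is ωB97M-V/def2-TZVP//B3LYP-D3(BJ)/def2-SVP in the gas phase and the energies are given in electronic energy, unless something else is named; a barrier is counted from the complex of the two partners. On the order of the two barriers, the blind forecast that the hydroxy member would have the lower barrier does not hold: the barrier in electronic energy above the complex of the two partners at ωB97M-V/def2-TZVP//B3LYP-D3(BJ)/def2-SVP in the gas phase for the hydrogen member, 35.9 kcal/mol, is lower than that for the hydroxy member, 37.2 kcal/mol. The blind forecast of 3.0 kcal/mol for the gap by which the hydroxy member would lie below the other, both barriers taken in electronic energy above the complex of the two partners at ωB97M-V/def2-TZVP//B3LYP-D3(BJ)/def2-SVP in the gas phase, came out 4.3 kcal/mol too large. From one member to the other, the barrier in electronic energy above the complex of the two partners at ωB97M-V/def2-TZVP//B3LYP-D3(BJ)/def2-SVP in the gas phase of the hydroxy member lies 1.3 kcal/mol above that of the hydrogen member.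

The group stands on C8. The bond to ask about next is the one from C8 to C2: in the optimised structures, C2-C8 at the transition state of the hydrogen member, 2.24 Å, and C8-C2 at the transition state of the hydroxy member, 2.26 Å, are about the same. For the hydrogen on its way to nitrogen, N6-H5 at the transition state of the hydrogen member, 1.30 Å, and H5-N6 at the transition state of the hydroxy member, 1.27 Å, are about the same, and for the bond that it leaves, C5-H5 at the transition state of the hydrogen member, 1.40 Å, and that bond at the transition state of the hydroxy member, 1.42 Å, are about the same. For the progress of each bond, the bond orders are of Wiberg's kind, in the IAO basis, at B3LYP-D3(BJ)/def2-SVP. Within the hydrogen transfer, at the transition state of the hydrogen member, C5-H5 and N6-H5 are about equally far along, and C5-H5 and H5-N6 are about equally far along at the transition state of the hydroxy member. The calculation adds that at the transition state of the hydroxy member, C8-C2 is less advanced than H5-N6. Averaged over the three bonds, the mean share of their change in bond order that the three forming and breaking bonds have made at the transition state of the hydrogen member, 48%, and that at the transition state of the hydroxy member, 48%, are about the same, and the transition state is central in both members. As to how evenly the bonds change, the synchronicity at the transition state of the hydrogen member, 0.88, and that at the transition state of the hydroxy member, 0.85, are about the same. At the end of the step, the reaction energy in electronic energy between the minima at the two ends of the path at ωB97M-V/def2-TZVP//B3LYP-D3(BJ)/def2-SVP in the gas phase for the hydroxy member, -12.1 kcal/mol, is higher than that for the hydrogen member, -15.1 kcal/mol. On the geometry's own level the hydrogen member has a barrier of 29.3 kcal/mol in electronic energy above the complex of the two partners at B3LYP-D3(BJ)/def2-SVP in the gas phase for the hydrogen member. The hydroxy member has a barrier of 30.8 kcal/mol in electronic energy above the complex of the two partners at B3LYP-D3(BJ)/def2-SVP in the gas phase for the hydroxy member.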